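What can I read off this drawing, atom by atom, before any number comes into it?

Let us begin with the drawing itself: `CC(C)=[C:7]1[O:4][C:6](=O)[C@H:3]1c1ccoc1>>CC(C)=[C:7]=[O:4].O=[C:6]=[CH:3]c1ccoc1`.

As drawn, from left to right, this step is a [2+2] cycloreversion of a 4-alkylidene beta-lactone to two ketenes.

Look first at the groups around the atoms that carry labels. C3 carries a hydrogen and a furan ring, attached through a furan carbon that is not next to the furan oxygen, and C3 is a stereocentre as drawn. C6 carries a carbonyl oxygen. C7 carries a double bond to a carbon with two methyl groups.

The one molecule on the left, `CC(C)=[C:7]1[O:4][C:6](=O)[C@H:3]1c1ccoc1`, holds a four-membered ring made of these three carbons and O4.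

The right side has two molecules. One is `CC(C)=[C:7]=[O:4]`, a ketene whose central carbon is C7, with O4 as its oxygen and the two methyl groups on its other end. The other is `O=[C:6]=[CH:3]c1ccoc1`, a ketene whose central carbon is C6, with C3 as its other end, still bearing the hydrogen and the furan ring. C3 is no stereocentre on this side.

Two bonds break: C3-C7 and C6-O4. No pair of atoms that was apart on the left is joined on the right. C3-C6 rises to a double bond. O4-C7 rises to a double bond.

Everything here is at B3LYP-D3(BJ)/def2-SVP in the gas phase, the geometries and harmonic frequencies too; each reaction energy is the difference between the separate, relaxed molecules of the two sides: what the product side has, less what the reactant side has; in this class one molecule becomes two. In electronic energy the reaction energy is 31.4 kcal/mol, with zero-point energy 27.5 kcal/mol: this step's correction comes to -3.9 kcal/mol. The correction is a change in zero-point energy, the energy that every vibration keeps even at absolute zero: two molecules made from one have fewer vibrations together than the one had. Taking every class together, over 8,144 computed steps in which one molecule becomes two, none larger than 24 non-hydrogen atoms, the middle one of the corrections is -3.8 kcal/mol; four in five stay between -5.0 kcal/mol and -2.4 kcal/mol; without a class to go by, the estimate is the electronic reaction energy less 3.8 kcal/mol, give or take 1.4 kcal/mol. Among 54 counted steps of this class the median correction is -4.9 kcal/mol; -5.3 kcal/mol to -4.5 kcal/mol holds four in five; this step lies over that range. For a further step of the class: take 4.9 kcal/mol off its electronic reaction energy to obtain the one with zero-point energy; margin 0.4 kcal/mol (how far that range reaches from its median); it is the correction's spread that the margin measures: how accurate the reaction energy is at this level is another matter. For this step the coarser estimate is 27.6 kcal/mol, the computed value 27.5 kcal/mol: 0.1 kcal/mol away, inside the coarser rule's margin of 1.4 kcal/mol. By the class's median, 31.4 kcal/mol less 4.9 kcal/mol, the estimate for this step is 26.5 kcal/mol: a gap of 1.0 kcal/mol to the computed 27.5 kcal/mol, outside the class's margin of 0.4 kcal/mol; on this step the rule by the count of molecules is the closer of the two.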